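Which bonds have to be made and broken in `COC(OC)[C:2]1=[CH:9][CH:8]=[CH:1][C@@H:3]1[B:5](C)C>>COC(OC)[C:2]1=[CH:3][C@@H:1]([B:5](C)C)[CH:8]=[CH:9]1`? B5-C1 has to form and B5-C3 has to break. These are the only two bonds that appear or vanish in the drawing: the boron atom B5 exchanges one ring carbon for another.

The step drawn here, read from left to right, is a [1,5]-sigmatropic shift of a boryl group around a cyclopentadiene ring.

What is the reactant? It is a five-membered carbon ring of C1, C2, C3, C8 and C9. As drawn, its two double bonds join C2 to C9 and C8 to C1. C3 is the one ring atom outside them, and it is a stereocentre.

What sits at the reacting atoms? C3 bears one hydrogen and B5. B5 bears two methyl groups besides, has three bonds in all, and carries no formal charge. C1 bears one hydrogen and is a ring neighbour of C3. The other ring neighbour of C3 is C2, which bears no hydrogen; its substituent is a dimethoxymethyl group, a carbon with one hydrogen and two methoxy groups. C8 and C9 each bear one hydrogen.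

What happens to the ring bonds? C3-C2 rises to a double bond, and so does C8-C9. C1-C8 drops to a single bond, and so does C9-C2.

What is new in the product? C1 is now the ring atom outside the two double bonds and the stereocentre; it bears one hydrogen and B5. C3 keeps its one hydrogen and is separated from C8 by C1.

Barriers from the reactant at its lowest located minimum, in electronic energy, in the gas phase, on geometries optimised at B3LYP-D3(BJ)/def2-SVP.

From B3LYP/def2-SVP to B3LYP-D3(BJ)/def2-SVP this step's barrier goes from 4.7 kcal/mol to 6.3 kcal/mol: by +1.6 kcal/mol.

In its class, 44 steps computed alike, the same change comes to +0.1 kcal/mol in the median and to between -0.9 kcal/mol and +0.8 kcal/mol in eight of ten: this step lies over the upper end of that span.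

A small median move, +0.1 kcal/mol: what counts on a next step of this class computed alike is the allowance, 1.0 kcal/mol around the barrier at B3LYP/def2-SVP with the median added: it held in eight of ten or more of these steps.

This step's own sum, 4.8 kcal/mol, misses its barrier at B3LYP-D3(BJ)/def2-SVP by 1.5 kcal/mol: more than the allowance; without the median added the miss is 1.6 kcal/mol; this step is one of the 44 steps counted.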